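`C[S:2]C(F)(F)F.Fc1ccc([C:3](=[O:1])[O:8][OH:9])cc1`

Notes to self on this step. S2 carries a methyl group and a trifluoromethyl group. The partner is a peracid: C3 bears a benzene ring with fluorine para to it, O1 drawn double, and the peroxy chain through O8 and O9, which ends in H9. The reaction as drawn: `C[S:2]C(F)(F)F.Fc1ccc([C:3](=[O:1])[O:8][OH:9])cc1>>C[S@:2](C(F)(F)F)=[O:9].Fc1ccc([C:3]([OH:1])=[O:8])cc1`. The step drawn here, read from left to right, is an oxidation of a sulfide or thiophene at sulfur by a peracid. Straight from the drawing, S2-O9 and H9-O1 form, while O9-H9 and O9-O8 break. C3-O1 drops to a single bond and O8-C3 rises to a double bond.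

The forecaster reasoned that the trifluoromethyl group would drain electron density from S2. It reasoned that S2 should be a weaker donor than the sulfur of a dialkyl sulfide. The forecaster expected the para fluorine to make the peroxide only slightly more electrophilic. The forecaster thought the barrier should stand above that of an ordinary sulfide oxidation. The forecaster judged that trading the weak oxygen-oxygen bond for a strong sulfur-oxygen bond should be strongly downhill. It thought the trifluoromethyl group should weaken the new bond somewhat and leave the exchange a little less downhill than for a dialkyl sulfide.

Now the climb itself. Unless something else is named, an energy here is an electronic energy at ωB97M-V/def2-TZVP on geometries from B3LYP-D3(BJ)/def2-SVP in the gas phase, and a barrier is counted from the separated molecules. The saddle point gives a 21.6 kcal/mol barrier in electronic energy above the separated molecules at ωB97M-V/def2-TZVP//B3LYP-D3(BJ)/def2-SVP in the gas phase. The blind forecast of 27.0 kcal/mol for the barrier in electronic energy above the separated molecules at ωB97M-V/def2-TZVP//B3LYP-D3(BJ)/def2-SVP in the gas phase lies 5.4 kcal/mol over the calculated value.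

Kinds of energy next. Adding zero-point energy brings a 21.0 kcal/mol barrier in electronic energy with zero-point energy above the separated molecules at ωB97M-V/def2-TZVP//B3LYP-D3(BJ)/def2-SVP in the gas phase. Enthalpy gives a 21.1 kcal/mol barrier in enthalpy above the separated molecules at ωB97M-V/def2-TZVP//B3LYP-D3(BJ)/def2-SVP in the gas phase. The free energy of activation is the difference in Gibbs free energy between the saddle point and the starting molecules, the quantity that goes into a rate constant. The harmonic treatment yields a 32.1 kcal/mol barrier in free energy (harmonic, 1 atm) above the separated molecules at ωB97M-V/def2-TZVP//B3LYP-D3(BJ)/def2-SVP in the gas phase. Handling the low modes after Grimme yields a 34.1 kcal/mol barrier in free energy (low modes after Grimme, 1 atm) above the separated molecules at ωB97M-V/def2-TZVP//B3LYP-D3(BJ)/def2-SVP in the gas phase. Changing the standard state gives a 30.2 kcal/mol barrier in free energy (harmonic, 1 M) above the separated molecules at ωB97M-V/def2-TZVP//B3LYP-D3(BJ)/def2-SVP in the gas phase. With the Grimme treatment, that same change gives a 32.2 kcal/mol barrier in free energy (low modes after Grimme, 1 M) above the separated molecules at ωB97M-V/def2-TZVP//B3LYP-D3(BJ)/def2-SVP in the gas phase.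

Now the level of theory. On the geometries optimised at B3LYP-D3(BJ)/def2-SVP, the saddle point's and those of the minima on both sides, the barrier in electronic energy above the separated molecules in the gas phase comes to 11.9 kcal/mol at B3LYP-D3(BJ)/def2-SVP, 11.5 kcal/mol at B3LYP-D3(BJ)/6-31G(d), 24.9 kcal/mol at M06-2X/6-31G(d) and 21.6 kcal/mol at ωB97M-V/def2-TZVP. Set against B3LYP-D3(BJ)/def2-SVP, B3LYP-D3(BJ)/6-31G(d)//B3LYP-D3(BJ)/def2-SVP moves the barrier, counted from the separated molecules, by 0.4 kcal/mol, which counts as about the same, both in electronic energy in the gas phase. Then, set against B3LYP-D3(BJ)/def2-SVP, M06-2X/6-31G(d)//B3LYP-D3(BJ)/def2-SVP raises the barrier, counted from the separated molecules, by 13.0 kcal/mol, both in electronic energy in the gas phase.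

Last, where the step leads. The step has a -44.4 kcal/mol reaction energy in electronic energy between the minima at the two ends of the path at ωB97M-V/def2-TZVP//B3LYP-D3(BJ)/def2-SVP in the gas phase. It also has a -35.5 kcal/mol reaction energy in electronic energy between the minima at the two ends of the path at B3LYP-D3(BJ)/def2-SVP in the gas phase. The reaction shows a -38.3 kcal/mol reaction energy in electronic energy between the separate, relaxed molecules of the two sides at ωB97M-V/def2-TZVP//B3LYP-D3(BJ)/def2-SVP in the gas phase. The blind forecast of -48.0 kcal/mol for the reaction energy in electronic energy between the separate, relaxed molecules of the two sides at ωB97M-V/def2-TZVP//B3LYP-D3(BJ)/def2-SVP in the gas phase lies 9.7 kcal/mol under the calculated value.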